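Let us start with what the forecaster can see, and what not. It sees the two drawn structures, the list of bonds that change, the level and the medium. It sees no number of the calculation. On the board we have the reactant `C1N[CH2:9][C:5]1(C[CH:6]=[O:7])[OH:4]` and the product `C1N[CH2:9][CH:6]([OH:7])C[C:5]1=[O:4]`. The reactant is a four-membered ring that holds a nitrogen. Its carbon C5 carries a hydroxyl group, O4 with H4, and a side chain of two carbons that ends in the aldehyde C6 with O7. The product is a six-membered ring with a ketone at C5 and an alcohol at C6.

We read the changes off the drawings. C9-C5 breaks, and that opens the small ring. C6-C9 forms, so the methylene carbon C9 is now joined to the former aldehyde carbon. O4-H4 breaks and O7-H4 forms, which carries the proton from one oxygen to the other. C5-O4 rises to a double bond, and C6-O7 drops to a single bond. At the saddle point the six reacting atoms, C5, C9, C6, O7, H4 and O4, make a ring of six.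

Now the forecaster's reasoning, briefly. The forecaster reasoned that cleaving a carbon-carbon bond in a neutral closed-shell molecule should be costly, with only the alcohol proton to help. It reasoned that no solvent or base would steady the negative character expected to build on O4 and on C9. Against that cost, the forecaster thought that opening the small ring should release energy, and that trading an aldehyde for a ketone should add to the release. The forecaster concluded that the barrier would therefore come out below the cost it assumed for an ordinary neutral carbon-carbon cleavage. For the geometry, the forecaster pictured the new carbon-carbon bond as still long at the saddle point, and it expected the proton to sit near the midpoint between the two oxygens. The forecaster judged bond making and bond breaking to be balanced, so it expected a central transition state.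

Then we turn to the optimised saddle point, and we begin with the new carbon-carbon contact. The calculation finds a C6-C9 distance of 2.29 Å at the transition state, against a C6-C9 distance of 1.55 Å at the product end of the path. The blind forecast of 2.15 Å for C6-C9 at the transition state is 0.14 Å shorter than the calculated value and counts as a hit.

The next thing we ask about is the proton. On the side of the receiving oxygen the optimised structure has an O7-H4 distance of 1.39 Å, and on the side of the giving oxygen an O4-H4 distance of 1.10 Å. For the receiving side, the forecast of 1.25 Å for O7-H4 is 0.14 Å shorter than the calculated value and counts as a hit. The bond of the small ring that opens shows a C9-C5 distance of 2.20 Å, and it starts from a C9-C5 distance of 1.56 Å at the reactant end of the path.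

How far has each bond come? One word on terms: by bond order is meant the Wiberg bond order in the IAO basis, by charge the IAO charge, at B3LYP-D3(BJ)/def2-SVP. For the two carbon-carbon bonds, C9-C5 stands at 64% of its change in bond order at the transition state, and C6-C9 stands at 36% of its change in bond order. For the proton, O4-H4 stands at 32% of its change in bond order, and O7-H4 stands at 31% of its change in bond order. Over the whole set, on average the four forming and breaking bonds stand at 41% of their change in bond order. We also note a synchronicity of 0.81 at the transition state, and the path runs in one stage. On where the saddle point lies along the path, the blind forecast that the transition state would be central holds: the transition state is central.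

That leaves the energies, and we need a convention: what follows is electronic energy at ωB97M-V/def2-TZVP on geometries from B3LYP-D3(BJ)/def2-SVP in the gas phase wherever nothing else is named, with each barrier counted from the minimum at the reactant end of the path. Between the two ends we find a reaction energy in electronic energy between the minima at the two ends of the path at ωB97M-V/def2-TZVP//B3LYP-D3(BJ)/def2-SVP in the gas phase that comes to -19.5 kcal/mol. The climb to the saddle point is a barrier in electronic energy above the minimum at the reactant end of the path at ωB97M-V/def2-TZVP//B3LYP-D3(BJ)/def2-SVP in the gas phase that comes to 54.2 kcal/mol. Here the blind forecast of 36.0 kcal/mol for the barrier in electronic energy above the minimum at the reactant end of the path at ωB97M-V/def2-TZVP//B3LYP-D3(BJ)/def2-SVP in the gas phase lies 18.2 kcal/mol under the calculated value.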